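Notes to self, this step: `Cl[C:4]1=[CH:8][CH:6]=[CH:5]C1.FC(F)[CH:3]=[O:9]>>FC(F)[C@@H:3]1[C@@:4]2(Cl)C[C@H:5]([CH:6]=[CH:8]2)[O:9]1`. Bonds to make: C4-C3 and C5-O9. Nothing gets cut outright. Reading the drawing, C3-O9 drops to a single bond, C4-C8 drops to a single bond, C6-C5 drops to a single bond, and C8-C6 rises to a double bond. C3 carries the difluoromethyl group, C4 carries the chlorine, and the ring methylene ends up bridging C4 and C5.

The step drawn here, read from left to right, is a hetero-Diels-Alder reaction of a diene with a heterodienophile.

The saddle point and the minima on both sides were optimised at B3LYP-D3(BJ)/def2-SVP in the gas phase; every other level here is a single point on those structures. At the saddle point the reacting atoms form a ring of six atoms, and the arrangement is endo, with difluoromethyl as the reference group.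

Open questions: how high is the barrier, what is the reaction energy, and how far do these two numbers differ from level to level?

Convention for everything below: energies are given in electronic energy at B3LYP-D3(BJ)/def2-SVP in the gas phase and a barrier is counted from the separated molecules, unless something else is named. In the calculation, the geometry's own level has a 10.7 kcal/mol barrier at B3LYP-D3(BJ)/def2-SVP in the gas phase, in electronic energy, above the separated molecules. The step as a whole comes out with a -15.2 kcal/mol reaction energy at B3LYP-D3(BJ)/def2-SVP in the gas phase, in electronic energy, between the separate, relaxed molecules of the two sides.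

Now the single points, taken by name: B3LYP/def2-SVP and B3LYP/6-31G(d) first, one functional name with two basis sets. The first of this pair assigns the saddle point an 18.5 kcal/mol barrier at B3LYP/def2-SVP//B3LYP-D3(BJ)/def2-SVP in the gas phase, in electronic energy, above the separated molecules. Over the whole step it has a -7.7 kcal/mol reaction energy at B3LYP/def2-SVP//B3LYP-D3(BJ)/def2-SVP in the gas phase, in electronic energy, between the separate, relaxed molecules of the two sides. From B3LYP-D3(BJ)/def2-SVP to B3LYP/def2-SVP//B3LYP-D3(BJ)/def2-SVP the barrier, counted from the separated molecules, rises by 7.8 kcal/mol; both barriers are in electronic energy in the gas phase.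

With the other basis set the calculation finds a 17.7 kcal/mol barrier at B3LYP/6-31G(d)//B3LYP-D3(BJ)/def2-SVP in the gas phase, in electronic energy, above the separated molecules. The two ends of the step are then separated by a -8.7 kcal/mol reaction energy at B3LYP/6-31G(d)//B3LYP-D3(BJ)/def2-SVP in the gas phase, in electronic energy, between the separate, relaxed molecules of the two sides. From B3LYP-D3(BJ)/def2-SVP to B3LYP/6-31G(d)//B3LYP-D3(BJ)/def2-SVP the barrier, counted from the separated molecules, rises by 7.0 kcal/mol; both barriers are in electronic energy in the gas phase.

The next pair is again one functional name with two basis sets. For the first of these the saddle point carries a 13.4 kcal/mol barrier at M06-2X/6-311+G(d,p)//B3LYP-D3(BJ)/def2-SVP in the gas phase, in electronic energy, above the separated molecules. Its partner for the whole step is a -18.3 kcal/mol reaction energy at M06-2X/6-311+G(d,p)//B3LYP-D3(BJ)/def2-SVP in the gas phase, in electronic energy, between the separate, relaxed molecules of the two sides. From B3LYP-D3(BJ)/def2-SVP to M06-2X/6-311+G(d,p)//B3LYP-D3(BJ)/def2-SVP the barrier, counted from the separated molecules, rises by 2.7 kcal/mol; both barriers are in electronic energy in the gas phase.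

The second of the pair brings a 15.5 kcal/mol barrier at M06-2X/def2-TZVP//B3LYP-D3(BJ)/def2-SVP in the gas phase, in electronic energy, above the separated molecules. Beside it stands a -16.2 kcal/mol reaction energy at M06-2X/def2-TZVP//B3LYP-D3(BJ)/def2-SVP in the gas phase, in electronic energy, between the separate, relaxed molecules of the two sides. From B3LYP-D3(BJ)/def2-SVP to M06-2X/def2-TZVP//B3LYP-D3(BJ)/def2-SVP the barrier, counted from the separated molecules, rises by 4.8 kcal/mol; both barriers are in electronic energy in the gas phase.

One name remains, ωB97X-D/def2-SVP, a single level with no partner here. What does it give? The saddle point here carries a 14.0 kcal/mol barrier at ωB97X-D/def2-SVP//B3LYP-D3(BJ)/def2-SVP in the gas phase, in electronic energy, above the separated molecules. For the whole step the calculation has a -19.4 kcal/mol reaction energy at ωB97X-D/def2-SVP//B3LYP-D3(BJ)/def2-SVP in the gas phase, in electronic energy, between the separate, relaxed molecules of the two sides. From B3LYP-D3(BJ)/def2-SVP to ωB97X-D/def2-SVP//B3LYP-D3(BJ)/def2-SVP the barrier, counted from the separated molecules, rises by 3.3 kcal/mol; both barriers are in electronic energy in the gas phase.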